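`C[Si](C)(C)[N:1]=[N+:8]=[N-:2].[CH2:9]=[CH2:4]`

The azide carries a trimethylsilyl group: a silicon atom with three methyl groups sits directly on the terminal nitrogen N1, one of the two reacting atoms of this molecule. The alkene is ethylene, and its reacting atoms, C9 and C4, bear hydrogen and nothing else. The step is drawn as `C[Si](C)(C)[N:1]=[N+:8]=[N-:2].[CH2:9]=[CH2:4]>>C[Si](C)(C)[N:1]1[N:8]=[N:2][CH2:4][CH2:9]1`. As drawn, from left to right, this step is a 1,3-dipolar cycloaddition of an azide to an alkene. Along the azide chain, N1 is bonded to the central atom N8, which is bonded to the other terminal atom N2. Both links are drawn as double bonds. N8 carries a formal positive charge and N2 a formal negative charge, while N1 is drawn neutral, with the silicon atom as its other neighbour. Of the three nitrogens, N8 takes on no new partner. Ethylene contributes its carbon-carbon double bond, C9-C4, and each of its two carbons is a methylene end. Two bonds form in this step: N1-C9 joins the nitrogen bearing silicon to one methylene end, and N2-C4 joins the other terminal nitrogen to the other methylene end. N1-N8 drops to a single bond, and C9-C4 drops to a single bond. N8-N2 is drawn as a double bond on both sides. No atom leaves either molecule. New in the product is a five-membered ring of N1, N8, N2, C4 and C9, free of formal charges, in which the trimethylsilyl group on N1 is the one substituent. On geometries from B3LYP-D3(BJ)/def2-SVP throughout: electronic energies in the gas phase, with barriers from the separated molecules. 23.9 kcal/mol at M06-2X/def2-TZVP, 22.1 kcal/mol at ωB97M-V/def2-TZVP: this step's barrier moves by -1.8 kcal/mol between the two. Of its class 443 steps are computed alike: for them that move has a median of -2.4 kcal/mol, and eight of ten lie between -2.7 kcal/mol and -1.9 kcal/mol: this step lies over the upper end of that span. A next step of this class computed alike: its barrier at M06-2X/def2-TZVP plus the class's median, give or take 0.5 kcal/mol, is what to expect at ωB97M-V/def2-TZVP: it held in eight of ten or more of these steps. Tried on this step: 21.5 kcal/mol expected, 22.1 kcal/mol found at ωB97M-V/def2-TZVP: off by 0.6 kcal/mol, outside the allowance.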